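Look at `c1[c:4](N(C[C@H](CC(C)C)N)C([C@@H]2C[C@H]2c2ccccc2)=O)[cH:8][cH:6]c(C2=CCCCC2)c1.[CH3:7]>>C1C(=[CH:6][C@H:8]([C:4](N(C(=O)[C@@H]2C[C@H]2c2ccccc2)C[C@H](CC(C)C)N)C=1)[CH3:7])C1CCCCC=1` and you have everything the forecaster had. The forecaster thought of the cost at once: it reasoned that the ring would give up its aromatic stabilisation and that a new carbon-carbon sigma bond would pay for it. In kind, the step is an attack of a small carbon radical on a carbon of a six-membered aromatic ring.

Read the drawing with me. C4 carries the amide nitrogen, C8 stands right next to it, and C7 is the methyl carbon. One bond forms, C8-C7, and the six ring atoms stay in the ring.

So how high should the barrier be? The forecaster reasoned from methyl addition to a plain benzene ring. It expected spin on C4 in the product to draw some help from the nitrogen lone pair. That lone pair should be partly tied up by the carbonyl group, so the help should be small. The forecaster judged that the large substrate would offer a weak dispersion contact to the incoming radical. The amide group beside C8 should add a small penalty, and the forecaster thought the small methyl group would keep that penalty cheap. The forecaster concluded on one figure for the barrier from those gains and that penalty.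

And what length would you give the forming bond? The forecaster expected an early transition state with a long forming bond, and it settled on one distance for that bond.

Now turn to the calculation, and note that counting starts at the separate molecules, with gas-phase electronic energy. Behind structures and energies stands OrbMol v2, which is a neural network potential.

How high is the climb? The step has a barrier of 8.7 kcal/mol. The blind forecast of 7.5 kcal/mol for the barrier lay 1.2 kcal/mol too low. And the two sides of the reaction? The computation shows a -16.1 kcal/mol reaction energy, between the separate, relaxed molecules of both sides. A single starting conformer underlies the barrier.

Now look at the ring around C8. You read C4-C8 measuring 1.39 Å at the path's reactant end and C8-C6 measuring 1.39 Å at the path's reactant end. Next come C4-C8 measuring 1.42 Å in the transition state and C8-C6 measuring 1.41 Å in the transition structure. Then you have a C4-C8 length of 1.50 Å at the path's end and C8-C6 measuring 1.49 Å at the path's product end.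

What about the forming bond itself? The product carries C8-C7 of length 1.55 Å in the path's last minimum. The saddle point has C8-C7 of length 2.17 Å at the saddle point. The forecast of 2.29 Å for C8-C7 lay 0.12 Å too long. The potential approximates ωB97M-V with def2-TZVPD. The energy of the separated reactants was raised by four tenths of a kcal/mol, to agree with DFT on steps of this kind.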